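The forecaster thought at once of a ring that would take up a plain alkene across its far ends. The step as drawn runs `C[c:9]1[n:8][cH:3][cH:10][n:5][n:2]1.[CH2:4]=[CH2:7]>>C[C@:9]12[N:8]=[CH:3][C@H:10]([N:5]=[N:2]1)[CH2:7][CH2:4]2`. The step drawn here, read from left to right, is a Diels-Alder reaction of an azine with an alkene. Partner A is `C[c:9]1[n:8][cH:3][cH:10][n:5][n:2]1`, which bears N2, C3, N5, N8, C9 and C10, and partner B is `[CH2:4]=[CH2:7]`, which bears C4 and C7.

Take the drawing atom by atom. Partner A is a six-membered ring with three nitrogens in it. N2 and N5 are neighbours, C3 and C10 are neighbours, and N8 stands between C3 and C9. The methyl group stands on C9, while C3 and C10 each carry one hydrogen. C9 and C10 lie opposite each other in the ring, with N2 and N5 on one side and N8 and C3 on the other. Partner B has just two carbons, C4 and C7, joined by a double bond. Two bonds form: C9-C4 and C10-C7. C4-C7 drops to a single bond. In the drawn product N2-N5 and N8-C3 are double bonds, and C9 and C10 are linked by three bridges.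

The forecaster reasoned that the ring would give up its special stabilisation on the way to the transition state. It argued that partner B would bring no group to ease the matter. The forecaster thought that the three nitrogens would make the ring the side that accepts electron density. It judged that this orbital match would help only moderately with no donor on the alkene. The forecaster expected the barrier to carry two costs: drawing the two molecules into order and taking away the ring's stabilisation.

The two new bonds should differ, to the forecaster's mind. It reasoned that the methyl group on C9 would get in the way of C4 and would slightly enrich C9 in electron density. C9-C4 should then be the longer bond at the transition state. C10 with its single hydrogen should allow a closer approach of C7, which should make C10-C7 the shorter bond. With bonds of that kind and a moderate release of energy over the step, the transition state should sit roughly midway along the path.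

Now for the calculation. Energies are given in free energy (low modes after Grimme, 1 M) at ωB97M-V/def2-TZVP//B3LYP-D3(BJ)/def2-SVP in the gas phase, unless something else is named, and a barrier is counted from the complex of the two partners. The height of the saddle point is the question to settle, and the surroundings make a useful opening check. Going from the gas phase to the SMD (solvation model based on density) continuum model of toluene at B3LYP-D3(BJ)/def2-SVP, in electronic energy, moves the barrier, counted from the separated molecules, by 1.0 kcal/mol, which counts as about the same. Likewise, going from the gas phase to the SMD (solvation model based on density) continuum model of acetonitrile at B3LYP-D3(BJ)/def2-SVP, in electronic energy, moves the barrier, counted from the separated molecules, by 0.3 kcal/mol, which counts as about the same. Keeping the structures of the saddle point and of the minima on both sides as B3LYP-D3(BJ)/def2-SVP gave them, the barrier in free energy (low modes after Grimme, 1 M) above the complex of the two partners in the gas phase is 24.0 kcal/mol at B3LYP-D3(BJ)/def2-SVP, 26.6 kcal/mol at B3LYP/6-31G(d), 23.1 kcal/mol at B3LYP-D3(BJ)/6-31G(d), 27.1 kcal/mol at ωB97X-D/6-311+G(d,p) and 26.0 kcal/mol at ωB97M-V/def2-TZVP. The blind forecast of 31.0 kcal/mol for the barrier in free energy (low modes after Grimme, 1 M) above the complex of the two partners at ωB97M-V/def2-TZVP//B3LYP-D3(BJ)/def2-SVP in the gas phase came out 5.0 kcal/mol too high.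

Beyond the saddle point the path ends at the product, with a reaction energy of -9.8 kcal/mol in free energy (low modes after Grimme, 1 M) between the minima at the two ends of the path at ωB97M-V/def2-TZVP//B3LYP-D3(BJ)/def2-SVP in the gas phase. Turning to the starting molecules, partner A has the HOMO of partner A at -6.4 eV at B3LYP-D3(BJ)/def2-SVP and the LUMO of partner A at -2.1 eV at B3LYP-D3(BJ)/def2-SVP. Partner B has the HOMO of partner B at -7.5 eV at B3LYP-D3(BJ)/def2-SVP and the LUMO of partner B at 0.1 eV at B3LYP-D3(BJ)/def2-SVP. The gap from the HOMO of partner A to the LUMO of partner B at B3LYP-D3(BJ)/def2-SVP, 6.6 eV, is larger than the gap from the HOMO of partner B to the LUMO of partner A at B3LYP-D3(BJ)/def2-SVP, 5.4 eV.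

Back at the saddle point, the new bonds can be measured. The optimised structure has a C9-C4 distance of 2.14 Å at the transition state. The forecast of 2.36 Å for C9-C4 came out 0.22 Å too long. The partner bond comes in with a C10-C7 distance of 2.12 Å. The forecast of 2.20 Å for C10-C7 came out 0.08 Å too long, which counts as a hit. Set side by side, C9-C4 at the transition state, 2.14 Å, and C10-C7, 2.12 Å, are about the same. The finished molecule has a C9-C4 distance of 1.56 Å at the product end of the path and a C10-C7 distance of 1.56 Å.

Distances tell only part of the story, so the bond orders come next. The charges are IAO charges and the bond orders are of Wiberg's kind, in the IAO basis, at B3LYP-D3(BJ)/def2-SVP. The saddle point has C9-C4 with a bond order of 0.38 at the transition state and C10-C7 with a bond order of 0.40. The alkene bond stands as C4-C7 with a bond order of 1.51. Inside the ring, the computed structure has N2-N5 with a bond order of 1.64 and N8-C3 with a bond order of 1.63. Around them stand C9-N2 with a bond order of 1.19 and N5-C10 with a bond order of 1.23. The remaining pair is C9-N8 with a bond order of 1.23 and C3-C10 with a bond order of 1.21.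

How far have the two new bonds come? C9-C4 stands at 41% of its change in bond order, and C10-C7 stands at 42% of its change in bond order. The saddle point has a synchronicity of 0.98 at the transition state. Along the path C10-C7 and C9-C4 change together, and C10-C7 and C9-C4 are about equally far along at the transition state. The path has a single stage. The blind forecast that the transition state would be central holds: this is a central transition state.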